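I start with what is drawn. The reactant is `C=C1CC(O)=C(N)C1=C`, with labels `C=[C:1]1[C:6](N)=[C:5](O)C[C:4]1=C`. It is a five-membered carbon ring. C1 and C4 are ring neighbours, and each carries an exocyclic methylene group. C6 bears the amino group. C5 bears the hydroxyl group. C5 and C6 share the ring double bond. An unlabelled methylene carbon links C5 to C4.

Now the product, `C=[C:1]=[C:6](N)[C:5]1(O)C[C:4]1=C`. C4 is bonded to C5 there, and these two atoms with the linking methylene carbon make a three-membered ring. C4 keeps its exocyclic methylene group. C1 has left the ring and sits in the middle of an allene.

That fixes the list of bond changes. C5-C4 forms. C1-C4 breaks. C6-C1 rises to a double bond. C5-C6 drops to a single bond. The reacting atoms C1, C6, C5 and C4 form a ring of four atoms in the transition state.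

What would one expect from the structures alone? The forecaster reasoned that a small ring and a cumulated diene in the product should make the step uphill. It reasoned that the transition state should therefore look like the product and lie late. The forecaster argued that cleaving C1-C4 would leave radical character on two stabilized carbons, on C4 beside its methylene group and on C1 conjugated to the amino and enol units, but this premise is mistaken: C4 would be a vinyl radical, which its methylene group does not stabilize. The forecaster pictured C1-C4 stretching ahead of any closure of C4 onto C5, so that two stages would show on one surface with a single transition state. For the height, the forecaster thought that the donor groups would ease the shift somewhat, while the cost of the product should keep the barrier demanding.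

Now I walk the path. Two conventions I fix once: energies are given in electronic energy at B3LYP-D3(BJ)/def2-SVP in the gas phase, unless something else is named, and a barrier is counted from the minimum at the reactant end of the path. Also, the bond orders are of Wiberg's kind, in the IAO basis.

I look at the two ring bonds at the start of the stretch. The calculation gives this starting position: 2% into the stretch of the path in which the bonds change, the electronic energy at B3LYP-D3(BJ)/def2-SVP in the gas phase stands at 44.3 kcal/mol above the minimum at the reactant end of the path; C5-C4 is 2.10 Å long (bond order 0.07), C1-C4 is 1.54 Å long (0.99).

Next I ask where the top lies. By the calculation, the transition state comes at 64% of the stretch of the path in which the bonds change. On the position: the blind forecast that the transition state would be late holds: judged by how far the bond changes have come, the transition state is late.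

How high is the top? The calculation gives a 95.0 kcal/mol barrier in electronic energy above the minimum at the reactant end of the path at B3LYP-D3(BJ)/def2-SVP in the gas phase. The second level on the same geometry gives a 96.9 kcal/mol barrier in electronic energy above the minimum at the reactant end of the path at ωB97M-V/def2-TZVP//B3LYP-D3(BJ)/def2-SVP in the gas phase. On the height: the blind forecast of 48.0 kcal/mol for the barrier in electronic energy above the minimum at the reactant end of the path at B3LYP-D3(BJ)/def2-SVP in the gas phase lies 47.0 kcal/mol under the calculated value.

Then the end of the stretch, where I look at the same two bonds again. The calculation finds that 100% into the stretch of the path in which the bonds change, the electronic energy at B3LYP-D3(BJ)/def2-SVP in the gas phase stands at 77.0 kcal/mol above the minimum at the reactant end of the path; C5-C4 is 1.52 Å long (bond order 0.90), C1-C4 is 2.44 Å long (0.05).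

What about the midpoints of the two changes? The calculation finds that C5-C4 is half changed at 51% of the stretch of the path in which the bonds change, and C1-C4 is half changed at 58% of that stretch. On the sequence: the blind forecast that C1-C4 would change before C5-C4 along the path has the numbers leaning against it: they put C5-C4 ahead, though not by enough on every measure for a firm call. On the shape of the path: the forecast that the path would run in two stages does not hold: along the path the bonds change in one stage.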